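`CC(C)[C@H:1]1[CH:5]=[N:7][CH2:4]1>>CC(C)/[CH:1]=[CH:5]/[N:7]=[CH2:4]`

`O=[N+]([O-])[C@H:1]1[CH:5]=[N:7][CH2:4]1>>O=[N+]([O-])/[CH:1]=[CH:5]/[N:7]=[CH2:4]`

The two reactions shown share their class: either one, taken from left to right as drawn, is a four-electron ring opening of a 1-azetine.

One group changes between the two: the isopropyl member has an isopropyl group where the nitro member has a nitro group. On the left-hand side of each stands a four-membered ring with one nitrogen atom and one double bond. The ring runs C1, C5, N7, C4, and its double bond is C5-N7. On the right-hand side of each stands an open chain. The bond changes are the same for both members. C1-C4 breaks, which opens the ring. C1-C5 rises to a double bond. N7-C4 rises to a double bond, leaving C4 as a methylene end. C5-N7 drops to a single bond. The changed group sits on C1 on both sides, directly on an atom whose bonds change: a ring carbon on the left-hand side, one end of the new carbon-carbon double bond on the right-hand side.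

Lower means more negative or less positive, and a lower member is named only where the two differ by more than 1.0 kcal/mol; only the medium changes; the reaction energies stay electronic and at B3LYP-D3(BJ)/def2-SVP; for both members the reaction energy is taken between the reactant and the product, each at its lowest located minimum, right-hand side less left-hand side; reactants and products keep their gas-phase structures, and the solvent model is applied to these in a single-point calculation.

In the gas phase the isopropyl member shows a reaction energy of -9.3 kcal/mol, the nitro member one of -10.2 kcal/mol: too close to call, the difference being 0.9 kcal/mol.

Taken in a conductor-like polarizable continuum model of acetonitrile, the reaction energy is -8.3 kcal/mol in the isopropyl member's case and -9.6 kcal/mol in the nitro member's: a difference of 1.3 kcal/mol, and the nitro member lies lower.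

Run the nitro member's reaction forwards and the isopropyl member's backwards, on paper: the energy of that exchange is the nitro member's reaction energy less the isopropyl member's.

The isopropyl member's reaction energy shifts by +1.0 kcal/mol between the gas phase and the conductor-like model of acetonitrile; the nitro member's shifts by +0.6 kcal/mol; the difference reads -0.9 kcal/mol in the gas phase and -1.3 kcal/mol in the conductor-like model of acetonitrile and so changes by 0.4 kcal/mol.

For this class the count runs over 313 pairs, which draw on 264 reactions: a pair's difference changes by a median of 0.4 kcal/mol, against 0.9 kcal/mol for a reaction energy alone, both as sizes; in eight pairs out of ten the change is 0.8 kcal/mol or less; of 232 pairs with a lower member in the gas phase, that member is still the lower in the conductor-like model of acetonitrile in 218, the other one in none, and the call is too close in 14; this pair is one of the pairs counted for the class.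

If a pair is a new one of this class, take the difference as it stands in the gas phase and use that value in the conductor-like model of acetonitrile: eight pairs out of ten stay within 0.8 kcal/mol; the lower member stays the lower in 218 of 232 pairs that can be ranked; single reaction energies are shifted at least twice as much, 0.9 kcal/mol against 0.4 kcal/mol in the median; whether the continuum model is right in itself, these counts do not say.

The rule, applied to this pair, misses by 0.4 kcal/mol, within the 0.8 kcal/mol allowed; in the gas phase no lower member can be named, while in the conductor-like model of acetonitrile the nitro member lies lower.

How often such an estimate holds was counted on some computed cases of the class; for further cases it may hold less often.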